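At the reactant end of the path the molecule is a bicyclooctadiene with an ester group and two cyano groups on its double bonds, and the reaction as drawn is `CCOC(=O)[C:6]1=[CH:4][C@H:10]2[CH2:8][CH2:2][C@@H:3]1[C:9](C#N)=[C:5]2C#N>>CCOC(=O)[c:6]1[cH:4][cH:10][c:5](C#N)[c:9](C#N)[cH:3]1.[CH2:8]=[CH2:2]`. The step drawn here, read from left to right, is a retro-Diels-Alder loss of an alkene from a bicyclooctadiene to an arene.

Reading the left-hand structure atom by atom lays out the connections. C10 and C3 are the two bridgeheads, each carrying one hydrogen. Three bridges of two carbons each join them. One bridge is C4 and C6, a double bond with the ester group on C6 and a hydrogen on C4; C6 is bonded to C3, and C4 is bonded to C10. Another bridge is C5 and C9, again a double bond, with a cyano group on each carbon; C5 is bonded to C10, and C9 is bonded to C3. The remaining bridge is the saturated pair C8 and C2, two methylene carbons, with C8 bonded to C10 and C2 bonded to C3.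

Two bonds break, C10-C8 and C3-C2. C8 and C2 leave as the alkene `[CH2:8]=[CH2:2]`. Between them, C2-C8 rises to a double bond. The carbons C3, C6, C4, C10, C5 and C9 make up the ring of the arene `CCOC(=O)[c:6]1[cH:4][cH:10][c:5](C#N)[c:9](C#N)[cH:3]1`, which keeps the ester group on C6 and the cyano groups on C5 and C9. No hydrogen changes its carbon: C3, C4 and C10 each carry one in the reactant and one in the arene.

The structures name the bonds that change; the energies and the place of the transition state are open. For all that comes next, energies are given in electronic energy at B3LYP-D3(BJ)/def2-SVP in the gas phase, unless something else is named, and a barrier is counted from the minimum at the reactant end of the path. Bond orders are Wiberg bond orders in the IAO basis and charges are IAO charges. Along the path the bonds change in one stage.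

Where on the path does the transition state lie? The transition state comes at 46% of the stretch of the path in which the bonds change, and judged by how far the bond changes have come, the transition state is central.

How long are C10-C8 and C3-C2 at that point, and what energy does it carry? 46% into the stretch of the path in which the bonds change, the electronic energy at B3LYP-D3(BJ)/def2-SVP in the gas phase stands at 30.2 kcal/mol above the minimum at the reactant end of the path; C10-C8 is 2.15 Å long (bond order 0.44), C3-C2 is 2.09 Å long (0.47).

What barrier belongs to the step? The calculation finds a barrier of 30.2 kcal/mol in electronic energy above the minimum at the reactant end of the path at B3LYP-D3(BJ)/def2-SVP in the gas phase. Beside it stands a barrier of 36.2 kcal/mol in electronic energy above the minimum at the reactant end of the path at ωB97M-V/def2-TZVP//B3LYP-D3(BJ)/def2-SVP in the gas phase.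

What remains of C10-C8 and C3-C2 past the transition state? 73% into the stretch of the path in which the bonds change, the electronic energy at B3LYP-D3(BJ)/def2-SVP in the gas phase stands at 22.8 kcal/mol above the minimum at the reactant end of the path; C10-C8 is 2.41 Å long (bond order 0.15), C3-C2 is 2.36 Å long (0.17). The point at 73% of that stretch is not the path's end: its energy stands 22.5 kcal/mol above the minimum at the product end of the path. The step has a reaction energy in electronic energy between the minima at the two ends of the path at B3LYP-D3(BJ)/def2-SVP in the gas phase that comes to 0.3 kcal/mol.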